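The question is which bonds change in `C[B:1](C)[CH2:3]/[CH:6]=[CH:4]\c1ccccc1>>C[B:1](C)[C@H:4](c1ccccc1)[CH:6]=[CH2:3]`, and what barrier the calculation gives for that step. B1-C4 forms and B1-C3 breaks, while C3-C6 rises to a double bond and C6-C4 drops to a single bond. As drawn, from left to right, this step is a 1,3-borotropic shift of an allylboron compound. The reactant is a neutral boron compound in which B1 has three bonds, all to carbon: two go to methyl groups and the third goes to C3. C3 is a methylene carbon joined to B1 and to C6. C6 bears one hydrogen and is joined to C4 by the drawn double bond. C4 bears one hydrogen and a phenyl ring, the only ring in the molecule. The double bond is drawn cis, with C3 and the phenyl ring on the same side of it. The chain C3, C6, C4 thus has boron at one end and the phenyl ring at the other. Nothing else is drawn: no second molecule, no catalyst, no formal charge. Reactant and product are isomers. Both methyl groups stay on B1, the phenyl ring stays on C4, and neither appears among the bonds that change. In the product, C4 bears boron, the phenyl ring, one hydrogen and C6, four different groups, and it is a stereocentre, drawn as a single enantiomer. C3 is now a terminal methylene carbon, and with C6 it makes up a vinyl group on C4.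
The geometries come from B3LYP-D3(BJ)/def2-SVP; the barriers, electronic energies in the gas phase, count from the reactant at its lowest located minimum. Between B3LYP/def2-SVP and B3LYP-D3(BJ)/def2-SVP this step's barrier moves by -2.1 kcal/mol: from 18.8 kcal/mol to 16.7 kcal/mol. The class's own record, 47 steps computed alike: a median move of -2.5 kcal/mol, eight of ten from -3.0 kcal/mol to -1.5 kcal/mol: this step lies inside that span. In eight of ten or more of these steps the class's median, added to the barrier at B3LYP/def2-SVP, gave the barrier at B3LYP-D3(BJ)/def2-SVP to within 1.0 kcal/mol: on a next step of the class computed alike allow for that much. For this step the sum is 16.3 kcal/mol and the barrier at B3LYP-D3(BJ)/def2-SVP 16.7 kcal/mol: 0.4 kcal/mol apart, within the allowance.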